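Before any number is quoted, what do the drawn structures say? In `C/[N+:2]([CH2-:1])=[CH:8]\C#N` the positively charged nitrogen N2 carries a methyl group and sits between two carbons: C1, a methylene end drawn with the negative charge, and C8, which bears a hydrogen and the cyano group. In `CO[CH:6]=[CH2:4]` the double bond C4-C6 has an unsubstituted methylene end, C4, and a carbon C6 that holds the methoxy group. The product `CO[C@@H:6]1[CH2:1][N:2](C)[C@@H:8](C#N)[CH2:4]1` is a ring of five atoms. To reach it, C8-C4 forms and C1-C6 forms, while C4-C6 and N2-C8 drop to single bonds and C1-N2 loses the double-bond share that the charged drawing allows it. The cyano carbon is thus joined to the bare methylene end, and the methoxy carbon to C1. The saddle point located for this step has the exo shape.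

How high is the barrier? The question is incomplete until one knows in which kind of energy, from which zero and by which method. For what comes next, the level is ωB97M-V/def2-TZVP//B3LYP-D3(BJ)/def2-SVP in the gas phase and the energies are given in electronic energy, unless something else is named; a barrier is counted from the separated molecules. On these terms the saddle point stands at a 6.6 kcal/mol barrier in electronic energy above the separated molecules at ωB97M-V/def2-TZVP//B3LYP-D3(BJ)/def2-SVP in the gas phase.

What does vibration in the lowest state do to this? The computed answer is that going from electronic energy to electronic energy with zero-point energy at B3LYP-D3(BJ)/def2-SVP in the gas phase raises the barrier, counted from the separated molecules, by 1.1 kcal/mol. And the thermal part? Here going from electronic energy to enthalpy at B3LYP-D3(BJ)/def2-SVP in the gas phase moves the barrier, counted from the separated molecules, by 0.6 kcal/mol, which counts as about the same. The free energy is the next kind to ask about, and going from electronic energy to free energy (harmonic, 1 atm) at B3LYP-D3(BJ)/def2-SVP in the gas phase raises the barrier, counted from the separated molecules, by 13.4 kcal/mol.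

How far does that figure depend on treating every soft vibration as a harmonic oscillator? The treatment after Grimme places each vibration's entropy between that of a harmonic oscillator and that of a free rotor, moving toward the rotor as the vibration gets softer, and keeps zero-point energy and enthalpy harmonic. With it the calculation gives a 20.4 kcal/mol barrier in free energy (low modes after Grimme, 1 atm) above the separated molecules at ωB97M-V/def2-TZVP//B3LYP-D3(BJ)/def2-SVP in the gas phase.

Does the method matter when the geometries are kept? Side by side, the barrier in electronic energy above the separated molecules in the gas phase, always with the saddle point and the minima on both sides as optimised at B3LYP-D3(BJ)/def2-SVP, comes to 3.7 kcal/mol at B3LYP-D3(BJ)/def2-SVP, 10.3 kcal/mol at B3LYP/6-31G(d), 5.2 kcal/mol at M06-2X/6-311+G(d,p) and 6.6 kcal/mol at ωB97M-V/def2-TZVP. Against the geometry's own method, going from B3LYP-D3(BJ)/def2-SVP to B3LYP/6-31G(d)//B3LYP-D3(BJ)/def2-SVP, in electronic energy in the gas phase, raises the barrier, counted from the separated molecules, by 6.6 kcal/mol, and going from B3LYP-D3(BJ)/def2-SVP to M06-2X/6-311+G(d,p)//B3LYP-D3(BJ)/def2-SVP, in electronic energy in the gas phase, raises the barrier, counted from the separated molecules, by 1.5 kcal/mol.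

One choice remains: to which standard state does the free energy refer? With the low modes after Grimme, the other standard state yields an 18.6 kcal/mol barrier in free energy (low modes after Grimme, 1 M) above the separated molecules at ωB97M-V/def2-TZVP//B3LYP-D3(BJ)/def2-SVP in the gas phase. In the harmonic treatment the same saddle point is reached over an 18.1 kcal/mol barrier in free energy (harmonic, 1 M) above the separated molecules at ωB97M-V/def2-TZVP//B3LYP-D3(BJ)/def2-SVP in the gas phase.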